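What can be read off before any number is known? Only the drawing: `[C@@H]1(C=C[C@](S1)(CO)[CH:6]=[CH2:5])n1cc(c(=O)[nH]c1=O)C.c1c(ccc(c1)[C:8]#[N+:2][O-:9])F>>[C@@H]1(C=C[C@@]([C@@H:6]2[O:9][N:2]=[C:8](c3ccc(cc3)F)[CH2:5]2)(CO)S1)n1cc(C)c(=O)[nH]c1=O`. In the substrate C5 is a terminal methylene carbon, doubly bonded to C6. C6 carries one hydrogen and is joined to a ring carbon that also bears a hydroxymethyl group and the ring sulfur. In the fluorophenyl nitrile oxide C8 bears the fluorophenyl ring and is triply bonded to N2, and N2 carries O9 with its negative charge. In kind, the step is a cycloaddition of a nitrile oxide to a terminal alkene. What has to change? C5-C8 forms and C6-O9 forms. In the product C5-C6 is a single bond and C8-N2 a double bond, and C5, C6, C8, N2 and O9 stand in a ring.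

What should one make of this before any calculation? The forecaster saw the drawings, the bonds that change, the method and the questions, but no number. The forecaster reasoned that C5 should bond to C8 faster because the terminal carbon stands open. It expected the approach of O9 to C6 to be slower beside the quaternary centre, and it pictured the carbon-oxygen distance as clearly the longer one. The forecaster judged that the vinyl group should react like a simple alkene. It reasoned that the two partners should be in contact around the pyrimidinedione ring, and it argued that losing part of this contact at the vinyl group would raise the barrier. The neural network potential OrbMol v2 gave both energies and geometries. The potential approximates ωB97M-V/def2-TZVPD. A small network taught on like steps at the potential's target DFT level corrected geometries and energies alike.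

How far apart do the atoms stand at the saddle point? The optimised structure has 2.19 Å for C5-C8 and 2.31 Å for C6-O9 in the transition state. The guess of 2.22 Å for C5-C8 turned out 0.03 Å too long. As for the carbon-oxygen contact, the forecast of 2.44 Å for C6-O9 turned out 0.13 Å too long. What do these distances stand against? In the product the calculation places C5-C8 at 1.50 Å at the path's end and C6-O9 at 1.45 Å at the path's end.

A distance is one measure, so what of the bonding itself? Charges and Wiberg bond orders are from GFN2-xTB. The transition state shows a bond order of 0.26 for C5-C8 at the saddle and a bond order of 0.17 for C6-O9. What of the bonds that the reactants bring with them? The same structure has a bond order of 1.70 for C5-C6 at the saddle point, a bond order of 2.06 for C8-N2 and a bond order of 1.38 for N2-O9.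

One question remains, and the drawing is silent on it: how high is the step? Energies are gas-phase electronic energy, measured from the two partners' complex. The computation finds an activation barrier of 18.4 kcal/mol. The blind forecast of 15.0 kcal/mol for the barrier came out 3.4 kcal/mol too low. Where does the step end? Next comes a -46.9 kcal/mol reaction energy between the two end minima. One conformer and arrangement of the partners was followed, and a lower one is not ruled out.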